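The bonds to deal with in `C/[N:1]=[CH:3]/[CH:9]=[CH:5]\[O:2][C:4](=O)c1cc(F)cc(F)c1>>C[N:1](/[CH:3]=[CH:9]\[CH:5]=[O:2])[C:4](=O)c1cc(F)cc(F)c1` are N1-C4, which forms, and O2-C4, which breaks. The starting molecule is an open, uncharged chain of five atoms running N1, C3, C9, C5, O2, with an imine at one end and an enol ester at the other. N1 carries a methyl group and is double-bonded to C3. C3, C9 and C5 each carry one hydrogen, and C9 is double-bonded to C5. O2 stands on C5 and links it to C4, the carbonyl carbon of the ester. A benzene ring stands directly on C4. The two ring carbons next to the point of attachment bear hydrogen, and the two fluorines stand one position further out, one on each side of the ring. The double bonds of the chain change places: C3-C9 rises to a double bond, C5-O2 rises to a double bond, N1-C3 drops to a single bond, and C9-C5 drops to a single bond. The product is an amide with an aldehyde at the far end of its chain: N1 now bears the methyl group, C3 and C4, and O2 is the aldehyde oxygen on C5.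

A card (the numbers of one class's reactions, counted together) of this reaction's class rests on 36 reactions that we have computed ourselves; each is, as drawn, a 1,5-shift of an acyl group from oxygen to nitrogen; without exception they start from a 3-(methylimino)prop-1-enyl carboxylate, carbonate, carbamate or thiocarbonate, a 3-(methylimino)prop-1-enyl acetate with a group at position 2, a 3-iminoprop-1-enyl acetate with a carbon group other than methyl on nitrogen, or a 3-(methylimino)prop-1-enyl carboxylate with methyl at position 1 (the carbon that bears oxygen) and a carbon group at position 3 (the imine carbon). Measured from the minimum at the reactant end of the path, every barrier here is an electronic energy at ωB97M-V/def2-TZVP//B3LYP-D3(BJ)/def2-SVP in the gas phase. Eight of ten barriers of the card lie between 7.3 kcal/mol and 15.5 kcal/mol; the median is 10.2 kcal/mol. Estimating each member by the median of all the others gives a mean absolute error of 2.1 kcal/mol, and 58% of the members come out within two kcal/mol. For this reaction, left out of the count, the card says 10.3 kcal/mol. Computed for this reaction itself, the barrier is 9.1 kcal/mol. Held against the range that eight in ten of the card's barriers fill, this barrier lies inside it. The estimate missed by 1.2 kcal/mol, too high; that is smaller than the card's mean error of 2.1 kcal/mol. At the saddle point, N1-C4: between 1.83 Å and 1.88 Å in eight of ten of the card's reactions, 1.84 Å by the card's estimate, 1.83 Å in the calculation; O2-C4: between 1.50 Å and 1.60 Å in eight of ten of the card's reactions, 1.55 Å by the card's estimate, 1.53 Å in the calculation.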